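The bonds to be made and broken in `C1C[C@@H](C(=O)N(CCC1)CC(=O)O)[N:2](CCC[CH2:4][Br:5])[C@H](C(=O)O)CCc1ccccc1>>C1C[C@@H](C(=O)N(CCC1)CC(O)=O)[N+:2]1([C@H](C(=O)O)CCc2ccccc2)[CH2:4]CCC1.[Br-:5]` are N2-C4, which forms, and C4-Br5, which breaks. The change drawn is a ring closure in which an amine drives out bromide from its own chain. N2 is a tertiary amine nitrogen: it carries the ring carbon next to the lactam carbonyl, the carbon bearing a carboxylic acid and a phenylethyl chain, and the four-carbon chain whose terminal methylene is C4. C4 bears Br5, two hydrogens and the rest of that chain. The product `N1(CC(=O)O)CCCCC[C@H]([N+]2([C@@H](CCc3ccccc3)C(O)=O)CCCC2)C1=O` has a five-membered ring that the reactant lacks. The nitrogen of that ring bears a formal positive charge, and the second product is `[Br-]`.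

What lengths do the two bonds have at the saddle point? For comparison, the optimised reactant has C4-Br5 measuring 1.96 Å at the reactant end of the path. The saddle point shows an N2-C4 distance of 2.03 Å and C4-Br5 at 2.53 Å in the transition structure. In the new ring the computation finds N2-C4 of length 1.54 Å at the path's product end. GFN2-xTB provided the bond orders, of Wiberg's kind. What are the two bond orders at the saddle point? The computed structure carries N2-C4 with a bond order of 0.34 at the transition state and C4-Br5 with a bond order of 0.53.

What is the barrier, and where does the step finish? The neural network potential OrbMol v2 provided both geometries and energies. The measure is gas-phase electronic energy, from the starting minimum, except where stated. For this ring closure the computation finds a 26.0 kcal/mol barrier. The step as drawn has a -2.6 kcal/mol reaction energy, from one end of the path to the other, the products lying together as an ion pair. The barrier rests on a single starting conformer. The potential approximates ωB97M-V with def2-TZVPD.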